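Take the drawing first: `CC(=O)[CH:3]=[N+:2]=[N-:9].Fc1c(F)c(F)c(C[C:8]#[CH:6])c(F)c1F>>CC(=O)[C@@H:3]1[N:2]=[N:9][CH:6]=[C:8]1Cc1c(F)c(F)c(F)c(F)c1F`. C3 is the diazo carbon, and it carries an acetyl group and one hydrogen. C6 is the terminal alkyne carbon with its hydrogen. C8 is the inner alkyne carbon, and it carries a methylene group that leads to a pentafluorophenyl ring. Two bonds form, C3-C8 and N9-C6, and a ring of five atoms closes. C3-N2 drops to a single bond, and C8-C6 drops to a double bond. C3 ends up as a saturated stereocentre that still holds the acetyl group. The step drawn here, read from left to right, is a 1,3-dipolar cycloaddition of a diazo compound to an alkyne.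

What should a chemist make of that before any numbers? The forecaster reasoned that the acetyl group on C3 would stabilise the diazo compound and make it a less reactive partner. The forecaster reasoned that an alkyne would be a slow partner for a diazo compound. The forecaster judged that the fluorinated ring would only slightly disturb the alkyne. The forecaster expected a strongly exothermic step overall, and it expected less gain than from a closure to an aromatic ring.

Before any height, a word on the count: unless something else is named, an energy here is an electronic energy at ωB97M-V/def2-TZVP on geometries from B3LYP-D3(BJ)/def2-SVP in the gas phase and a barrier is counted from the separated molecules. On that count the calculation gives an 18.0 kcal/mol barrier at ωB97M-V/def2-TZVP//B3LYP-D3(BJ)/def2-SVP in the gas phase, in electronic energy, above the separated molecules. The blind forecast of 22.0 kcal/mol for the barrier in electronic energy above the separated molecules at ωB97M-V/def2-TZVP//B3LYP-D3(BJ)/def2-SVP in the gas phase was 4.0 kcal/mol too high.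

A working chemist wants to go past the bare electronic energy. With zero-point energy in the count, the saddle point carries a 19.2 kcal/mol barrier at ωB97M-V/def2-TZVP//B3LYP-D3(BJ)/def2-SVP in the gas phase, in electronic energy with zero-point energy, above the separated molecules. Enthalpy then brings an 18.6 kcal/mol barrier at ωB97M-V/def2-TZVP//B3LYP-D3(BJ)/def2-SVP in the gas phase, in enthalpy, above the separated molecules. The activation figure that ties a barrier to a rate is the work it takes to bring the starting molecules up to the transition state. Here that figure is a 33.4 kcal/mol barrier at ωB97M-V/def2-TZVP//B3LYP-D3(BJ)/def2-SVP in the gas phase, in free energy (harmonic, 1 atm), above the separated molecules. Treating the low modes another way brings a 33.9 kcal/mol barrier at ωB97M-V/def2-TZVP//B3LYP-D3(BJ)/def2-SVP in the gas phase, in free energy (low modes after Grimme, 1 atm), above the separated molecules. Changing the standard state as well leads to a 32.0 kcal/mol barrier at ωB97M-V/def2-TZVP//B3LYP-D3(BJ)/def2-SVP in the gas phase, in free energy (low modes after Grimme, 1 M), above the separated molecules.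

All of these heights start from the separated molecules. There is also a second place to begin. Counted this way, the climb is a 25.6 kcal/mol barrier at ωB97M-V/def2-TZVP//B3LYP-D3(BJ)/def2-SVP in the gas phase, in electronic energy, above the complex of the two partners. In free energy, the same zero gives a 28.3 kcal/mol barrier at ωB97M-V/def2-TZVP//B3LYP-D3(BJ)/def2-SVP in the gas phase, in free energy (harmonic, 1 atm), above the complex of the two partners. How far apart do the two zeros lie? Counted from the complex of the two partners the barrier in electronic energy at B3LYP-D3(BJ)/def2-SVP in the gas phase is 10.8 kcal/mol higher than counted from the separated molecules. The depth of the complex is no sharp number here: in a double-zeta basis close partners borrow each other's basis functions, and that lowers both the complex and the transition state by a few kcal/mol against the separated molecules.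

Now the end of the path. The path ends with a reaction energy of -43.3 kcal/mol at ωB97M-V/def2-TZVP//B3LYP-D3(BJ)/def2-SVP in the gas phase, in electronic energy, between the minima at the two ends of the path. The path also carries a reaction energy of -39.3 kcal/mol at B3LYP-D3(BJ)/def2-SVP in the gas phase, in electronic energy, between the minima at the two ends of the path. The separated molecules show a reaction energy of -50.9 kcal/mol at ωB97M-V/def2-TZVP//B3LYP-D3(BJ)/def2-SVP in the gas phase, in electronic energy, between the separate, relaxed molecules of the two sides. For the overall step, the blind forecast of -48.0 kcal/mol for the reaction energy in electronic energy between the separate, relaxed molecules of the two sides at ωB97M-V/def2-TZVP//B3LYP-D3(BJ)/def2-SVP in the gas phase was 2.9 kcal/mol too high.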